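In `N#Cc1ccc([N:1]=[N+:9]=[N-:3])cc1` an aryl ring with a para cyano group sits on N1, N9 stands in the middle of the azide chain, and N3 ends that chain and carries no group. In `CCO[C:6]#[CH:5]` an ethoxy group sits on C6 and a hydrogen on C5. The reaction as drawn is `N#Cc1ccc([N:1]=[N+:9]=[N-:3])cc1.CCO[C:6]#[CH:5]>>CCO[c:6]1[n:1](-c2ccc(C#N)cc2)[n:9][n:3][cH:5]1`. Two new bonds must form, N1-C6 and N3-C5, and a ring of five atoms closes.

The step drawn here, read from left to right, is a 1,3-dipolar cycloaddition of an azide to an alkyne.

What would one expect from these structures? The forecaster reasoned that the ethoxy oxygen would push electron density onto C5 and that C6 would be the electrophilic end. It reasoned that N3 would be the electrophilic end of the azide and that N1 would be the nucleophilic end. The forecaster expected the cyano group to make the azide a better partner for the alkyne. The forecaster judged that pairing C5 with N3 and C6 with N1 would be electronically matched. The barrier should therefore sit somewhat below that of unactivated partners. The forecaster expected energy to be released as well, with two pi bonds and the azide's internal pi system traded for two sigma bonds and a new ring.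

How high is the barrier? For all that comes next, what follows is electronic energy at ωB97M-V/def2-TZVP on geometries from B3LYP-D3(BJ)/def2-SVP in the gas phase, with each barrier counted from the separated molecules, wherever nothing else is named. The calculation gives a 17.8 kcal/mol barrier at ωB97M-V/def2-TZVP//B3LYP-D3(BJ)/def2-SVP in the gas phase, in electronic energy, above the separated molecules. The blind forecast of 19.0 kcal/mol for the barrier in electronic energy above the separated molecules at ωB97M-V/def2-TZVP//B3LYP-D3(BJ)/def2-SVP in the gas phase proved 1.2 kcal/mol too high, which counts as a hit.

What does that barrier become in other kinds of energy? Zero-point energy comes in next, giving an 18.2 kcal/mol barrier at ωB97M-V/def2-TZVP//B3LYP-D3(BJ)/def2-SVP in the gas phase, in electronic energy with zero-point energy, above the separated molecules. Enthalpy brings an 18.0 kcal/mol barrier at ωB97M-V/def2-TZVP//B3LYP-D3(BJ)/def2-SVP in the gas phase, in enthalpy, above the separated molecules. Free energy is the next kind, where the path reaches a 29.4 kcal/mol barrier at ωB97M-V/def2-TZVP//B3LYP-D3(BJ)/def2-SVP in the gas phase, in free energy (harmonic, 1 atm), above the separated molecules.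

The treatment of low modes after Grimme gives each vibration an entropy between that of a harmonic oscillator and that of a free rotor, closer to the rotor the softer the vibration, while zero-point energy and enthalpy stay harmonic. With it, the saddle point stands at a 31.1 kcal/mol barrier at ωB97M-V/def2-TZVP//B3LYP-D3(BJ)/def2-SVP in the gas phase, in free energy (low modes after Grimme, 1 atm), above the separated molecules. A change of standard state comes last, and the harmonic treatment becomes a 27.5 kcal/mol barrier at ωB97M-V/def2-TZVP//B3LYP-D3(BJ)/def2-SVP in the gas phase, in free energy (harmonic, 1 M), above the separated molecules. The same change under the Grimme treatment leaves a 29.2 kcal/mol barrier at ωB97M-V/def2-TZVP//B3LYP-D3(BJ)/def2-SVP in the gas phase, in free energy (low modes after Grimme, 1 M), above the separated molecules.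

What does the choice of level do on unchanged structures? Keeping the structures of the saddle point and of the minima on both sides as B3LYP-D3(BJ)/def2-SVP gave them, the barrier in electronic energy above the separated molecules in the gas phase is 11.5 kcal/mol at B3LYP-D3(BJ)/def2-SVP, 15.6 kcal/mol at B3LYP/6-31G(d), 10.2 kcal/mol at B3LYP-D3(BJ)/6-31G(d) and 17.8 kcal/mol at ωB97M-V/def2-TZVP. Take the level that made the geometries as the reference. Going from B3LYP-D3(BJ)/def2-SVP to B3LYP/6-31G(d)//B3LYP-D3(BJ)/def2-SVP, in electronic energy in the gas phase, raises the barrier, counted from the separated molecules, by 4.1 kcal/mol. In the second comparison, going from B3LYP-D3(BJ)/def2-SVP to B3LYP-D3(BJ)/6-31G(d)//B3LYP-D3(BJ)/def2-SVP, in electronic energy in the gas phase, lowers the barrier, counted from the separated molecules, by 1.3 kcal/mol.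

Where does the step lead? The path ends at a reaction energy of -70.2 kcal/mol at ωB97M-V/def2-TZVP//B3LYP-D3(BJ)/def2-SVP in the gas phase, in electronic energy, between the minima at the two ends of the path. The same path shows a reaction energy of -68.4 kcal/mol at B3LYP-D3(BJ)/def2-SVP in the gas phase, in electronic energy, between the minima at the two ends of the path. The two sides show a reaction energy of -77.3 kcal/mol at ωB97M-V/def2-TZVP//B3LYP-D3(BJ)/def2-SVP in the gas phase, in electronic energy, between the separate, relaxed molecules of the two sides. The blind forecast of -65.0 kcal/mol for the reaction energy in electronic energy between the separate, relaxed molecules of the two sides at ωB97M-V/def2-TZVP//B3LYP-D3(BJ)/def2-SVP in the gas phase proved 12.3 kcal/mol too high.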